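In `[CH:8]#[N+:9][NH-:4].C/[CH:7]=[N:3]/c1ccc(Cl)cc1>>C[C@@H:7]1[NH:4][N:9]=[CH:8][N:3]1c1ccc(Cl)cc1` the bonds to be made are C8-N3 and N4-C7, and none is drawn as broken outright. The step drawn here, read from left to right, is a 1,3-dipolar cycloaddition of a nitrile imine to an imine. The nitrile imine is drawn with a terminal carbon, C8, bearing one hydrogen and joined by a triple bond to N9, which carries the formal positive charge; N9 is bonded to N4, which carries one hydrogen and the formal negative charge. The imine has C7, bearing a methyl group and one hydrogen, doubly bonded to N3, and N3 bears a phenyl ring with chlorine para to it. In the product C8-N9 is drawn as a double bond, and N3-C7 drops to a single bond. The drawing of the product has no formal charges. It is a five-membered ring of C7, N4, N9, C8 and N3, in which C7 is a stereocentre, drawn with one configuration. Every barrier here is an electronic energy at B3LYP-D3(BJ)/def2-SVP; the geometries are those optimised in the gas phase, and a solvent model enters by single-point energies on them; barriers are heights above the separated molecules. For this step a barrier of 6.3 kcal/mol in a conductor-like polarizable continuum model of acetonitrile stands beside one of 4.8 kcal/mol in the SMD (solvation model based on density) continuum model of acetonitrile: a change of -1.5 kcal/mol. Looking at all 38 counted steps of this class, the shifts centre on a median of -0.9 kcal/mol, with eight of ten inside -1.5 kcal/mol to -0.3 kcal/mol; this step belongs to those counted and lies at the lower edge of that span. Should a further step of the class come up, to get the barrier in the SMD model of acetonitrile, take 0.9 kcal/mol off the one in the conductor-like model of acetonitrile; the margin on that is 0.6 kcal/mol, the farthest that the span runs from its median; such a margin leaves each model's own error aside; with 0.6 kcal/mol of margin on 0.9 kcal/mol, eight cases of ten share the sign of the shift, while its size runs from -1.5 kcal/mol to -0.3 kcal/mol. This step's barrier by the rule is 6.3 kcal/mol less 0.9 kcal/mol, which is 5.4 kcal/mol, and the calculation in the SMD model of acetonitrile has 4.8 kcal/mol, and that leaves 0.6 kcal/mol, inside the margin; without the 0.9 kcal/mol of the rule the gap is 1.5 kcal/mol.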